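Look first at the groups on the reacting atoms in `COC[C:5]1=[CH:6][C:2](=O)[C@@H:4]1C#N>>COC/[C:5]([CH:6]=[C:2]=O)=[CH:4]/C#N`. On the left, C4 carries a hydrogen and a cyano group, C2 carries the carbonyl oxygen, C6 carries a hydrogen, and C5 carries a methoxymethyl group. As drawn, from left to right, this step is an electrocyclic ring opening of a cyclobutenone to a vinylketene.

What is the molecule on the left? It has a four-membered ring of C2, C4, C5 and C6, with a double bond between C5 and C6. C2 is the carbonyl carbon of that ring, and C4, the stereocentre as drawn, stands between C2 and C5.

And the molecule on the right? It is an open chain, with the ketene carbon C2 and its oxygen at one end and the cyano group at the other. Which bonds change? C2-C4 breaks, so the ring opens. C2-C6 rises to a double bond. C5-C4 rises to a double bond as well. C6-C5 drops to a single bond.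

What has become of C4? You now find it as a doubly bonded carbon with its hydrogen and cyano group, and the drawing places that cyano group across the C5-C4 double bond from the methoxymethyl group.

A reaction energy is the difference between the minima at the two ends of the path; the geometries come from B3LYP-D3(BJ)/def2-SVP and stay the same at both levels; the comparison is of electronic energies in the gas phase. The reaction energy of this step is -9.3 kcal/mol at M06-2X/def2-TZVP, -6.6 kcal/mol at ωB97M-V/def2-TZVP; that is a shift of +2.7 kcal/mol. For this class (127 counted steps), the median shift is +2.6 kcal/mol and eight of ten fall between +2.1 kcal/mol and +3.4 kcal/mol; among those counted, this step lies inside that span. As to a further step of the class, add 2.6 kcal/mol to the value at M06-2X/def2-TZVP, and the result estimates its reaction energy at ωB97M-V/def2-TZVP, usually to within 0.8 kcal/mol, as far as that span reaches from the median; it is the shift's spread that the margin measures: how near either level comes to the true value is another matter. For this step the rule yields -9.3 kcal/mol plus 2.6 kcal/mol, that is -6.7 kcal/mol, against -6.6 kcal/mol at ωB97M-V/def2-TZVP, 0.1 kcal/mol away, inside the margin.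

How often such an estimate holds was counted on some computed cases of the class; for further cases it may hold less often.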